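How high is the barrier for `N[O:2][CH3:5].C[C:4](C)=[CH:3]N>>C[C:4](C)([O:2]N)[C@H:3](N)[CH3:5]`, and what does its transition state look like?

Seeing these structures, the forecaster thought of a four-center transfer: C5 would leave O2 and bond to C3, and O2 would close onto C4.

Let us read the drawing together before following that thought further. Partner A is `[CH3:5][O:2]N`, which bears O2 and C5, and partner B is `C[C:4](C)=[CH:3]N`, which bears C3 and C4. C3 carries the amino group and C4 carries two methyl groups. C5-O2 breaks, C5-C3 and O2-C4 form, and C4-C3 drops to a single bond. At the transition state the reacting atoms C3, C4, O2 and C5 form a ring of four atoms.

The forecaster mistakenly reasoned that the amino group would push through the double bond and make C3 the nucleophilic end, when that push in fact makes C4 the nucleophilic end. On the forecaster's premise, C3 should then attack C5 much as in a displacement, with O2 leaving. The two methyl groups on C4 should stabilize the cationic character left there, and the departing oxygen should quench it. That polarization should lower the barrier relative to a nonpolar addition. The forecaster argued that the four-center geometry would still work against the step. The methyl transfer would want a nearly linear arrangement of C3, C5 and O2, while O2 would have to reach C4 in the same motion. O2 was thought to be only a modest leaving group. The forecaster concluded that the barrier would be high, above ordinary concerted pericyclic values.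

For the transition state, C5 should stand between O2 and C3 with C5-O2 clearly stretched. O2-C4 should still be fairly long, since the oxygen could close onto C4 only once charge had built there. The forecaster judged that the transition state would be central, with the breaking bond stretched and the new bonds partly formed.

Now let us turn to the calculation and take one question at a time, starting with energy. One convention governs what comes next: energies are given in electronic energy at ωB97M-V/def2-TZVP//B3LYP-D3(BJ)/def2-SVP in the gas phase, unless something else is named, and a barrier is counted from the complex of the two partners.

The cost can be split between the two partners. The electronic distortion energy of partner B at B3LYP-D3(BJ)/def2-SVP in the gas phase, 12.9 kcal/mol, is smaller than that of partner A, 68.6 kcal/mol. The 68.6 kcal/mol of electronic energy to distort partner A, the 12.9 kcal/mol of electronic energy to distort partner B and the electronic interaction energy of -11.2 kcal/mol between them add up to the barrier of 70.3 kcal/mol in electronic energy above the separated molecules at B3LYP-D3(BJ)/def2-SVP in the gas phase. The step ends with a -20.0 kcal/mol reaction energy in electronic energy between the minima at the two ends of the path at ωB97M-V/def2-TZVP//B3LYP-D3(BJ)/def2-SVP in the gas phase. For the height of the step, the calculation arrives at an 82.8 kcal/mol barrier in electronic energy above the complex of the two partners at ωB97M-V/def2-TZVP//B3LYP-D3(BJ)/def2-SVP in the gas phase. The blind forecast of 50.0 kcal/mol for the barrier in electronic energy above the complex of the two partners at ωB97M-V/def2-TZVP//B3LYP-D3(BJ)/def2-SVP in the gas phase was 32.8 kcal/mol too low.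

Next comes the geometry of the saddle point. The optimised structure has a single imaginary frequency of 556i cm-1, and along the path the bonds change in one stage.

Take O2-C4, the new bond from the oxygen to the carbon with the two methyl groups. The saddle point shows O2-C4 at 1.92 Å at the transition state, and the path ends with O2-C4 at 1.45 Å at the product end of the path. The blind forecast of 2.10 Å for O2-C4 at the transition state was 0.18 Å too long.

C5-O2 is the bond that breaks. The path begins with C5-O2 at 1.41 Å at the reactant end of the path and reaches C5-O2 at 2.07 Å at the transition state. The forecast of 2.02 Å for C5-O2 was 0.05 Å too short, which counts as a hit. Seen side by side, C5-O2 at the transition state, 2.07 Å, is longer than O2-C4, 1.92 Å.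

There remains the new bond from the methyl carbon to C3, with C5-C3 at 2.34 Å at the transition state and C5-C3 at 1.53 Å at the product end of the path.

Now turn from lengths to bond orders and charges. Charges are IAO charges and bond orders are Wiberg bond orders in the IAO basis, at B3LYP-D3(BJ)/def2-SVP. The bond order of C5-C3 at the transition state, 0.41, and that of O2-C4, 0.39, are about the same. In the same structure the calculation has C5-O2 with a bond order of 0.41 at the transition state and C4-C3 with a bond order of 1.36.

Between the partners, partner A has taken up 0.13 e of charge at the transition state, and partner B has given up 0.13 e of charge at the transition state. The methyl carbon begins with a charge of -0.16 e on C5 at the reactant end of the path and comes to a charge of -0.33 e on C5 at the transition state.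

Last, ask how far each bond has come. C5-C3 stands at 41% of its change in bond order, and O2-C4 stands at 43% of its change in bond order. O2-C4 and C5-C3 are about equally far along at the transition state. For the breaking bond, C5-O2 stands at 58% of its change in bond order at the transition state. On average the three forming and breaking bonds stand at 47% of their change in bond order, and the calculation adds a synchronicity of 0.88 at the transition state. The blind forecast that the transition state would be central holds: the transition state is central.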